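At the reactant end of the path stand two molecules, `COC[C:7]#[N+:2][S-:8]` and `Fc1cccc([CH:1]=[O:5])c1`. In the sulfur-bearing molecule a methoxymethyl group is attached to C7, C7 carries a triple bond to N2, and N2 is bonded to S8; the formal positive charge stands on N2 and the formal negative charge on S8. The other molecule is an aldehyde: C1 carries a hydrogen and a six-membered carbon ring with a fluorine atom in the meta position, and C1 is double-bonded to O5.

The drawn product is `COC[C:7]1=[N:2][S:8][O:5][C@@H:1]1c1cccc(F)c1`, and it holds a five-membered ring. The members of that ring, taken in turn, are C7, N2, S8, O5 and C1. The methoxymethyl group stays on C7 and the fluorinated ring stays on C1. Two bonds form, C7-C1 and S8-O5. As drawn, C1-O5 drops to a single bond, and C7-N2 is triple on the left and double on the right. The ether oxygen and the fluorine atom stand in none of these drawn bond changes.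

The step drawn here, read from left to right, is a 1,3-dipolar cycloaddition of a nitrile sulfide to a carbonyl group. This way round is one of two ways in which these two partners could add; calculation alone does not settle which way such partners take in an experiment.

Three things are open from the drawing alone: where on the path the transition state lies, how high it stands, and how far the forming bonds have come there. Unless something else is named, barriers are counted from the complex of the two partners and given in electronic energy, in the gas phase, at B3LYP-D3(BJ)/def2-SVP, and by bond order is meant the Wiberg bond order in the IAO basis, by charge the IAO charge.

The atoms to look at on the climb are C7 with C1 and S8 with O5. 26% into the stretch of the path in which the bonds change, the electronic energy at B3LYP-D3(BJ)/def2-SVP in the gas phase stands at 12.1 kcal/mol above the complex of the two partners; C7-C1 is 2.36 Å long (bond order 0.13), S8-O5 is 2.61 Å long (0.10).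

Where does the transition state lie? The transition state comes at 55% of the stretch of the path in which the bonds change.

How high does it stand? The calculation gives a barrier of 20.0 kcal/mol at B3LYP-D3(BJ)/def2-SVP in the gas phase, in electronic energy, above the complex of the two partners. Beside it stands a barrier of 20.9 kcal/mol at ωB97M-V/def2-TZVP//B3LYP-D3(BJ)/def2-SVP in the gas phase, in electronic energy, above the complex of the two partners.

How far have the two forming bonds come at that point? At the transition state the two forming bonds stand, on average, at 44% of their change in bond order; under 40% counts as early and over 60% as late, so it is central; the per cent of the stretch measures something else, the place on the way. The path runs in one stage.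

On the product side of the transition state the atoms to read again are C7 and C1, then S8 and O5. 98% into the stretch of the path in which the bonds change, the electronic energy at B3LYP-D3(BJ)/def2-SVP in the gas phase stands at 2.1 kcal/mol above the complex of the two partners; C7-C1 is 1.56 Å long (bond order 0.92), S8-O5 is 1.91 Å long (0.75). The point at 98% of that stretch is not the path's end: its energy stands 6.1 kcal/mol above the minimum at the product end of the path. The computed step has a reaction energy of -4.0 kcal/mol at B3LYP-D3(BJ)/def2-SVP in the gas phase, in electronic energy, between the minima at the two ends of the path. This step's reaction energy is better taken from ωB97M-V/def2-TZVP, which on the same geometries gives -17.9 kcal/mol.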